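Which bonds form and which break? Take `[H]/N=[C:7]1\[O:6]C[C:9](C)=[C:4]1C>>C[C:4]([C:9]1(C)C[O:6]1)=[C:7]=N`, the first reaction. One bond forms, C9-O6, and one bond breaks, C7-O6. The oxygen O6 trades one carbon partner for another. Two further bonds change their order and stay in place. C4-C9 drops to a single bond, and C7-C4 rises to a double bond. Now set `C1=[N:8][CH2:2][CH2:1]O1>>C(O[CH3:1])=[N+:8]=[CH-:2]`, the second reaction, beside it. Here one bond forms, C1-H2, and two bonds break, C2-H2 and C1-C2. C2-N8 rises to a double bond in the same step.

Go back to the left of the first arrow and read the molecule group by group. You see a five-membered ring of four carbons and one oxygen. O6 is that oxygen. It is bonded on one side to C7 and on the other to an unlabelled methylene group, and the methylene group is bonded to C9. C9 carries a methyl group and is double-bonded to C4, and C4 carries a methyl group of its own and is bonded to C7. Outside the ring, C7 holds a nitrogen by a double bond, and that nitrogen bears one hydrogen.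

Move to the right of the arrow. The five-membered ring has gone. O6 now sits in a three-membered ring with C9 and the same methylene group. C9 keeps its methyl group and is joined to C4 by a single bond. C4 keeps its methyl group too and is double-bonded to C7, and C7 is double-bonded to the nitrogen. You now have two double bonds in a row with C7 between them, and C7 bears no hydrogen on either side of the arrow. Count the hydrogens: nine on the left, nine on the right. The two methyl groups, the methylene group and the hydrogen on nitrogen all come through unchanged, and none of the four changing bonds ends at a hydrogen.

What is there at the end that was not there at the start? A three-membered ring holding oxygen, and a run of double bonds from C4 through C7 to the nitrogen. In the calculation the transition state holds the reacting atoms in a ring of four atoms, C9, O6, C7 and C4, and each side of that ring is one of the four changing bonds.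

Now the left of the second arrow. Here, too, you see a five-membered ring with one oxygen, and this time the nitrogen stands in the ring. Going round from the oxygen, you meet an unlabelled carbon with one hydrogen, then N8, double-bonded to that carbon, then C2, then C1, and so back to the oxygen. C2 and C1 are both methylene groups, and H2 is one of the two hydrogens on C2. The ring bears no methyl group and no other substituent, and five hydrogens are all it carries.

On the right there is no ring. C1-C2 is lost, and the two carbons stand at opposite ends of an open chain. The former H2 now sits on C1, which has become a methyl group on the oxygen. C2 keeps one hydrogen and is bonded to N8 alone, by a double bond. N8 stands between two double bonds, one to C2 and one to the unlabelled carbon. The drawing puts a formal plus charge on N8 and a formal minus charge on C2, and the molecule as a whole stays neutral. The hydrogen count is five on both sides. In the calculation the transition state has three of the four named atoms in a ring, C1, C2 and H2, and C2-N8 lies outside it.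

Lay the two drawings next to each other. Each starts from a five-membered ring holding one oxygen, with a double bond between carbon and nitrogen, and in each that ring is gone on the right. Each product holds an atom between two double bonds. The differences are just as plain. The first reaction builds a new ring, and the second leaves none. The first keeps every bond to hydrogen in place, and the second moves a hydrogen from one carbon to its former neighbour. The first molecule has eight heavy atoms, the second five, and formal charges stand only in the second product. The nitrogen lies outside the ring in the first reaction and inside it in the second.

Set side by side, one or more of the bonds that form or break in the second reaction end at a hydrogen atom, in the first reaction none does; both start from one molecule and end as one; the two are paired because their electronic barriers lie within 5.0 kcal/mol, their heavy atoms within three, they share no molecule and are not of one class.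

Back to the drawings for a moment: each reaction runs from the structure on the left of its arrow through a transition state to the structure on the right. The level is ωB97M-V/def2-TZVP on geometries from B3LYP-D3(BJ)/def2-SVP in the gas phase throughout; each barrier is counted from the minimum at the reactant end of the path. Temperature 298.15 K; zero-point and thermal terms from a frequency calculation at B3LYP-D3(BJ)/def2-SVP. For the first reaction, in kcal/mol: 86.7 in electronic energy, 82.9 with zero-point energy, 83.4 as an enthalpy, 82.4 as a free energy (harmonic, 1 atm), 82.5 as a free energy (low modes after Grimme, 1 M). The barrier of the second reaction, kind by kind, in kcal/mol: 85.8 (electronic energy), 80.3 (with zero-point energy), 80.5 (enthalpy), 80.5 (free energy, harmonic, 1 atm), 80.4 (free energy, low modes after Grimme, 1 M).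

Look once more at both arrows: one structure stands on the left and one on the right in each. From 1 atm to 1 M neither free-energy barrier moves: in each reaction one species becomes one saddle point. The low modes' treatment after Grimme moves the first reaction's barrier by +0.1 and the second's by -0.1 kcal/mol in the last step, apart from the standard state. The two barriers, within 1.0 kcal/mol of each other in electronic energy, lie 2.1 kcal/mol apart in free energy (low modes after Grimme, 1 M), the first reaction's the higher. Step by step, the first reaction's barrier less the second's changes by +1.7 with zero-point energy, by +0.3 on the way to enthalpy, by -1.0 on the way to free energy and by +0.2 kcal/mol in the last step: together +1.2 kcal/mol, from +0.9 kcal/mol in electronic energy to +2.1 kcal/mol in free energy (low modes after Grimme, 1 M); a plus raises the first reaction's barrier against the second's. Of the four steps zero-point energy moves the gap most; in 74 of every 100 pairs of this kind (a hydrogen at the changing bonds in one reaction alone; both from one molecule to one) drawn as this one is, computed alike, in which one step leads at all, the same step leads; what zero-point energy gives, the step to free energy takes back in part. Adding zero-point energy moves the second reaction's barrier by -5.5 and the first reaction's by -3.8 kcal/mol: the second reaction's step is the lower by 1.7 kcal/mol.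

C2-H2 sits on the ring methylene group bonded to N8, beside C1. In the calculation, above 2,500 cm-1 the first reaction has nine modes in the reactant and nine at the saddle point, the second five and four; in both the first count equals the number of bonds to hydrogen atoms; the second reaction has one such mode fewer at its saddle point and one bond to hydrogen that breaks, C2-H2; the first reaction has none fewer and none that breaks.

Both drawings carry hydrogens on carbon, and each such hydrogen stretches and bends. With the stretches on one side and everything else on the other, of the two zero-point steps the modes above 2,500 cm-1 give -0.3 in the first reaction and -4.3 kcal/mol in the second, 4.0 kcal/mol apart, the lower in the second reaction; all other modes together give -3.5 in the first and -1.2 kcal/mol in the second.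

The pair on the board has a hydrogen among the changing bonds of the second reaction alone, and as in 79 of 100 pairs of this kind, the reaction with a hydrogen among the atoms whose bonds form or break has the lower zero-point step; this share is counted over all pairs of the kind, and asks only which zero-point step is the lower. In the second reaction one stretch of a bond to hydrogen, a mode above 2,500 cm-1, is there in the reactant and not at the saddle point: that of the bond that breaks; its zero-point energy comes off the barrier; the modes above 2,500 cm-1 put 4.0 kcal/mol between the two zero-point steps, and all other modes together take back 2.3 kcal/mol of it.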